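The bonds to be made and broken stand in the reaction `C[C:9](=[CH2:8])[CH:4]1N[CH:6]1[CH3:2]>>C[C:9]([CH3:8])=[CH:4]N[CH:6]=[CH2:2]`: C8-H2 forms, while C2-H2 and C4-C6 break. The bonds that change in this step: a carbon-hydrogen bond forms, a carbon-carbon bond breaks, a carbon-hydrogen bond breaks, two carbon-carbon single bonds become double bonds and a carbon-carbon double bond becomes a single bond; the members of its class, steps that start from one molecule, drawn from two public data sets and recomputed here, share this pattern. Of a structure only the changing bonds, and which of them have an atom in common, decide on membership; 10 non-hydrogen atoms is the largest member's size. The reactant is an aziridine, a three-membered ring of one nitrogen atom and the two carbon atoms C4 and C6, and its nitrogen carries one hydrogen atom. C4 bears one hydrogen atom and an isopropenyl group, attached through C9. That central alkene carbon C9 also carries a methyl group and is double-bonded to the methylene end C8. C6 bears one hydrogen atom and the methyl carbon C2, and H2 is one of the three hydrogen atoms on C2. The reacting atoms therefore form a chain from C2 through C6, C4 and C9 to C8, and H2 is transferred between the two ends of that chain. At the saddle point, C2, C6, C4, C9, C8 and H2 form a ring of six atoms. C4-C6 is the ring bond between the two carbon atoms, so its loss opens the aziridine. C8-C9 drops to a single bond, C9-C4 rises to a double bond and C6-C2 rises to a double bond. The product is an open-chain amine whose nitrogen carries two alkenyl arms, C6 with its methylene end C2 and C4 with C9, and C9 now bears two methyl groups, C8 among them. Measured from the minimum at the reactant end of the path, the two barriers share one level, B3LYP-D3(BJ)/def2-SVP, which also gave geometries and harmonic frequencies; the gas counts as ideal, 1 atm, 298.15 K; in this class one molecule passes through the saddle point. The Gibbs free energy of activation is the electronic barrier plus the changes in zero-point energy and thermal enthalpy, plus the entropy term, which is minus the temperature times the change in entropy. For this step the calculation gives 36.3 kcal/mol in electronic energy and 33.4 kcal/mol in free energy: its correction is -2.9 kcal/mol. Among 41 steps of this class the correction runs from -5.4 kcal/mol to -2.7 kcal/mol in four cases of five, with -3.9 kcal/mol as its median; the step told here lies inside that range. A margin of 1.5 kcal/mol around the electronic barrier less 3.9 kcal/mol took in at least four in five of these steps: keep it for a further step. The rule's answer for this step is 32.4 kcal/mol, the calculated barrier 33.4 kcal/mol; they part by 1.0 kcal/mol: inside the margin.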